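I look at the reactant `C=[C:2](C)[CH2:5][CH:9](N)[CH:4]=O` and note what sits where. C2 carries a methyl group and a terminal methylene group. C5 is a methylene carbon between C2 and C9. C9 carries the amino group and the formyl carbon C4. The products are `N[CH:9]=[CH2:5]` and `C=[C:2](C)[CH:4]=O`.

Now the bookkeeping. C2-C4 forms. C9-C4 breaks. C5-C2 breaks. C9-C5 rises to a double bond. The formyl group sits on C9 in the reactant and on C2 in the product. The four reacting atoms C2, C5, C9 and C4 make a ring of four atoms at the transition state.

What would one think from the drawings alone? The forecaster reasoned that a four-centre acyl shift with carbon-carbon cleavage has no helpful cyclic orbital arrangement, so it expected a high barrier. The forecaster argued that the nitrogen lone pair could feed the orbital emptying on C9 as C9-C4 loosens. It reasoned that the carbonyl on C4 could take up some negative character, which should also help C9-C4 to stretch. The forecaster concluded that C9-C4 would be stretched past its midpoint while C2-C4 would be the longer of the two contacts, so that C9-C4 should be the further advanced.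

The saddle point and the energies are the RGD1 data set's: electronic energies at B3LYP-D3/TZVP in the gas phase, each side as the set optimised it, each molecule on its own. The set assigned the saddle point to this reaction with a trained classifier and reports no path followed from it at a DFT level. Bond orders (Wiberg, IAO basis) and IAO charges are ours, at B3LYP-D3(BJ)/def2-SVP on the set's geometries.

I ask for the geometry of the ring. The optimised saddle point has C2-C4 at 1.75 Å and C9-C4 at 1.72 Å and C5-C2 at 2.02 Å at the transition state. For the new bond, the forecast of 2.25 Å for C2-C4 is 0.50 Å longer than the calculated value. The forecast of 2.05 Å for C9-C4 is 0.33 Å longer than the calculated value.

How far has each bond come? In shares of bond-order change, C2-C4 has made 63% of its change in bond order, and C9-C4 has made 31% of its change in bond order. The other breaking bond gets its own look: C5-C2 has made 60% of its change in bond order. I set the two breaking bonds side by side: the bond order of C5-C2 at the transition state, 0.40, is smaller than that of C9-C4, 0.67. On C2-C4 against C9-C4, the blind forecast that C9-C4 would be further along than C2-C4 at the transition state does not hold: C2-C4 is further along than C9-C4 at the transition state; by the shares of their change, 63% for C2-C4 and 31% for C9-C4. What of the ring as a whole? The three forming and breaking bonds have made 51% of their change in bond order on average, and the saddle point is central.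

How high is it? The calculation finds an 84.8 kcal/mol barrier above the reactant. Concerning that height, the blind forecast of 55.0 kcal/mol for the barrier lies 29.8 kcal/mol under the calculated value. Comparing the two sides gives a reaction energy that comes to 13.4 kcal/mol. The way back has a reverse barrier of 71.3 kcal/mol above the separate products.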